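Which bonds change in the step `O=[C:7]1[CH2:5]/[C:2](=C/Cc2ccccc2)[O:4]1>>O=[C:7]=[CH2:5].C(Cc1ccccc1)=[C:2]=[O:4]`, and what does its barrier come to in two kinds of calculation on one set of geometries?

C2 carries the alkylidene group: an exocyclic double bond to a carbon that bears one hydrogen and a benzyl group, which is a methylene linked to a phenyl ring. C7 carries the carbonyl oxygen. C5 is a methylene with two hydrogens, bonded to C2 and to C7. O4 is the ring oxygen, bonded to the same two carbons, so it links the alkene carbon C2 to the carbonyl carbon C7, and C7 with its two oxygens makes up the ester group of the ring. The reactant `O=[C:7]1[CH2:5]/[C:2](=C/Cc2ccccc2)[O:4]1` thus has a ring of four atoms, in the sequence C2, C5, C7, O4, and it carries no formal charge. As drawn, from left to right, this step is a [2+2] cycloreversion of a 4-alkylidene beta-lactone to two ketenes.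

All four bonds of that ring change. C5-C2 and C7-O4 stand opposite each other in the ring, and both break. The two fragments that result are held by the remaining ring bonds, C5-C7 and O4-C2, and each of these rises to a double bond. C7 now bears two double bonds, one to the carbonyl oxygen and one to C5, which keeps its two hydrogens; this is `C=C=O`. C2 now bears two double bonds as well, one to O4 and one to the alkene carbon it already held; this is `O=C=CCc1ccccc1`, with the benzyl group still in place. No hydrogen changes its position, and neither product carries a formal charge.

Counted from the reactant at its lowest located minimum: electronic energies, gas phase, geometries from B3LYP-D3(BJ)/def2-SVP throughout.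

This step's barrier reads 49.4 kcal/mol at B3LYP/def2-SVP and 48.3 kcal/mol at B3LYP-D3(BJ)/def2-SVP, a move by -1.1 kcal/mol.

Over 42 steps of the class, computed alike, that change has a median of -1.3 kcal/mol; its middle eight tenths run from -1.9 kcal/mol to -1.0 kcal/mol: this step lies inside that span.

What to allow for on a next step of this class computed alike: 0.6 kcal/mol around the barrier at B3LYP/def2-SVP with the class's median added, as in eight of ten or more of these steps.

This step's own sum, 48.1 kcal/mol, misses its barrier at B3LYP-D3(BJ)/def2-SVP by 0.2 kcal/mol: within the allowance; without the median added the miss is 1.1 kcal/mol; this step is itself among the 42 steps counted.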